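What the forecaster had: the structures, the bonds that change, the level, the medium and the questions asked. What it lacked: every number of the calculation.

The step as drawn: `COC(OC)[C:8]1=[CH:2][C:1](=O)[C:7]1(C)C>>COC(OC)[C:8]([CH:2]=[C:1]=O)=[C:7](C)C`. Reading the left side first, the reactant holds one four-membered ring. The atoms of that ring are C1, C2, C8 and C7. C1 is the carbonyl carbon and keeps its oxygen throughout. C2 carries a hydrogen and is double-bonded to C8. C8 carries the dimethoxymethyl group, and C7 is the saturated carbon with two methyl groups. On the right side the ring is gone. C1-C7 breaks and no bond forms. C1-C2 rises to a double bond, C8-C7 rises to a double bond, and C2-C8 drops to a single bond. C1 becomes the middle carbon of the ketene unit, and C7 becomes part of a new alkene with C8.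

The step drawn here, read from left to right, is an electrocyclic ring opening of a cyclobutenone to a vinylketene.

The forecaster reasoned that the two methyl groups on C7 would ease the opening somewhat by stabilizing the developing alkene. It judged that the dimethoxymethyl group on C8 would change the barrier little, since it would act mainly as a weakly withdrawing alkyl substituent. The carbonyl at C1 should be the key feature: the transition state should profit from the emerging ketene system, and that should make the opening easier than in a ring without that carbonyl. Losing the four-membered ring should give a strong push toward stretching the bond, but the forecaster reasoned that the vinylketene would be only modestly stabilized. It concluded that the two ends would lie close in energy, and that the transition state should sit near the middle of the path. The forecaster inferred from all this one value for the barrier and one stretched length for C1-C7 at the transition state.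

Now the calculation. The path has a single stage. Start with the bond that breaks. The optimised structures have a C1-C7 distance of 1.58 Å at the reactant end of the path and a C1-C7 distance of 2.09 Å at the transition state. The forecast of 2.10 Å for C1-C7 came out 0.01 Å too long, which counts as a hit.

One convention for what comes now: by bond order is meant the Wiberg bond order in the IAO basis, by charge the IAO charge, at B3LYP-D3(BJ)/def2-SVP. The saddle point has C1-C7 with a bond order of 0.41 at the transition state and C1-C2 with a bond order of 1.35. Along the rest of the ring it has C8-C7 with a bond order of 1.29 and C2-C8 with a bond order of 1.38. C1-C7 has made 57% of its change in bond order. The blind forecast that the transition state would be central holds: this is a central transition state.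

Charges at the carbonyl end of the breaking bond: the calculation has C1 with a charge of 0.37 e at the reactant end of the path and C1 with a charge of 0.38 e at the transition state. The methyl-bearing end shows C7 with a charge of 0.00 e at the reactant end of the path and C7 with a charge of -0.03 e at the transition state.

Energies from here on: the level is M06-2X/def2-TZVP//B3LYP-D3(BJ)/def2-SVP in the gas phase and the energies are given in free energy (harmonic, 1 atm), unless something else is named; a barrier is counted from the minimum at the reactant end of the path. The step comes with a -3.8 kcal/mol reaction energy in free energy (harmonic, 1 atm) between the minima at the two ends of the path at M06-2X/def2-TZVP//B3LYP-D3(BJ)/def2-SVP in the gas phase.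

Two of the continuum checks are worth keeping in these notes. Going from the gas phase to a conductor-like polarizable continuum model of toluene at B3LYP-D3(BJ)/def2-SVP, in electronic energy, raises the barrier, counted from the reactant at its lowest located minimum, by 1.1 kcal/mol. Going from the gas phase to a conductor-like polarizable continuum model of acetonitrile at B3LYP-D3(BJ)/def2-SVP, in electronic energy, raises the barrier, counted from the reactant at its lowest located minimum, by 1.9 kcal/mol.

Last, the climb itself: the barrier in free energy (harmonic, 1 atm) above the minimum at the reactant end of the path in the gas phase, always with the saddle point and the minima on both sides as optimised at B3LYP-D3(BJ)/def2-SVP, comes to 26.4 kcal/mol at B3LYP-D3(BJ)/def2-SVP, 27.2 kcal/mol at B3LYP/6-31G(d), 28.9 kcal/mol at PBE0-D3(BJ)/def2-SVP, 31.6 kcal/mol at ωB97X-D/6-311+G(d,p) and 29.3 kcal/mol at M06-2X/def2-TZVP. The blind forecast of 27.0 kcal/mol for the barrier in free energy (harmonic, 1 atm) above the minimum at the reactant end of the path at M06-2X/def2-TZVP//B3LYP-D3(BJ)/def2-SVP in the gas phase came out 2.3 kcal/mol too low.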